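`FC(F)(F)c1ccc(-[c:3]2[n:10][n:11][cH:9][n:4][n:1]2)cc1.CO[C:7]#[CH:5]`

The bonds to be made, C3-C5 and C9-C7, stand in the reaction as drawn: `FC(F)(F)c1ccc(-[c:3]2[n:10][n:11][cH:9][n:4][n:1]2)cc1.CO[C:7]#[CH:5]>>CO[C:7]1=[CH:5][C@@:3]2(c3ccc(C(F)(F)F)cc3)[N:10]=[N:11][C@@H:9]1[N:4]=[N:1]2`. The step drawn here, read from left to right, is a Diels-Alder reaction of an azine with an alkyne. The azine is a tetrazine, a six-membered ring of four nitrogen atoms and two carbon atoms, with the nitrogens in adjacent pairs. Its two carbons stand opposite each other: C3 lies between N1 and N10, and C9 lies between N4 and N11. C3 carries a phenyl ring with a trifluoromethyl group in the para position, and C9 carries a hydrogen. The alkyne is methoxyacetylene, with a methoxy group on C7 and a hydrogen on C5. No pair of atoms bonded in a reactant is parted in the product. C5-C7 is a triple bond in the alkyne and a double bond in the product. In the former azine ring, C3-N1, C3-N10, N4-C9 and N11-C9 each drops to a single bond, while N1-N4 and N10-N11 each rises to a double bond. The product is a bicycle with C3 and C9 as its bridgeheads, linked by the three bridges N1-N4, N10-N11 and C5-C7. At one bridgehead, C3 bears the aryl ring and is bonded to C5, the alkene carbon with the hydrogen. At the other, C9 keeps its hydrogen and is bonded to C7, the alkene carbon with the methoxy group. C3 and C9 are both drawn as stereocentres. A reaction energy is the difference between the separate, relaxed molecules of the two sides; the energies are electronic, in the gas phase; the geometries come from B3LYP-D3(BJ)/def2-SVP and stay the same at both levels. At B3LYP/def2-SVP this step's reaction energy is -35.8 kcal/mol; at B3LYP-D3(BJ)/def2-SVP it is -44.0 kcal/mol, a shift of -8.2 kcal/mol. For this class (182 counted steps), the same change of level shifts the reaction energy by -8.8 kcal/mol in the median, by -11.0 kcal/mol to -6.9 kcal/mol in eight of ten; this step is among those counted and lies inside that span. On a further step of the class, take 8.8 kcal/mol off the value at B3LYP/def2-SVP, and the result estimates that step's reaction energy at B3LYP-D3(BJ)/def2-SVP, with a margin of 2.2 kcal/mol, that span's farthest reach from its median; what the margin covers is the shift's spread among the counted steps, not the error of either level. This step by the rule: -35.8 kcal/mol less 8.8 kcal/mol comes to -44.6 kcal/mol; the value computed at B3LYP-D3(BJ)/def2-SVP is -44.0 kcal/mol; the difference, 0.6 kcal/mol, is inside the margin; taken over unchanged, the value at B3LYP/def2-SVP would lie 8.2 kcal/mol from the one at B3LYP-D3(BJ)/def2-SVP.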